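Let us put the step on the board: `C[C:10](Br)=[CH2:1].Fc1c(F)c(F)c([C:3](=[O:2])[O:9][OH:8])c(F)c1F>>C[C@@:10]1(Br)[CH2:1][O:8]1.Fc1c(F)c(F)c([C:3]([OH:2])=[O:9])c(F)c1F`. On the left, C10 carries a bromine atom and a methyl group, and C1, at the other end of the double bond, is a bare methylene end. In the second partner, C3 bears a ring with five fluorine atoms, the carbonyl oxygen O2 and the oxygen O9; O9 is joined to O8, and O8 holds H8. Comparing the two sides, we see that C1-O8 and C10-O8 form and that H8-O2 is a new bond, while O8-O9 and O8-H8 break. C1-C10 drops to a single bond, C3-O2 drops to a single bond, and O9-C3 rises to a double bond.

The step drawn here, read from left to right, is an epoxidation of an alkene by a peracid (the Prilezhaev reaction).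

Let us hear what the forecaster expected from the structures alone. The forecaster reasoned that the bromine on C10 would make the double bond a poorer nucleophile, and that the methyl group would partly compensate. The forecaster argued that the five fluorines would make O8 more electrophilic and O8-O9 easier to break. The forecaster judged the barrier by setting that deactivated alkene against that activated oxidant. The forecaster reasoned that positive charge would build at C10, so O8 should bond to C1 ahead of C10. The path should run in one stage, with no hidden intermediate. The forecaster expected an early transition state because the peracid would be so electron-poor.

Now we turn to the calculation: energies are given in electronic energy at B3LYP-D3(BJ)/def2-SVP in the gas phase, unless something else is named, and a barrier is counted from the complex of the two partners. For the bonds, bond orders are Wiberg bond orders in the IAO basis and charges are IAO charges.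

Where does the transition state lie? The transition state lies at 33% of the stretch of the path in which the bonds change. We watch O8 and its neighbours there: at 33% of the stretch of the path in which the bonds change the electronic energy at B3LYP-D3(BJ)/def2-SVP in the gas phase is 18.3 kcal/mol above the complex of the two partners, with C1-O8 at 1.96 Å (bond order 0.38), C10-O8 at 2.28 Å (0.20), H8-O2 at 1.67 Å (0.13), O8-H8 at 1.00 Å (0.73), O8-O9 at 1.84 Å (0.50). For the height of the climb, the calculation offers a 27.0 kcal/mol barrier in electronic energy above the complex of the two partners at ωB97M-V/def2-TZVP//B3LYP-D3(BJ)/def2-SVP in the gas phase beside an 18.3 kcal/mol barrier in electronic energy above the complex of the two partners at B3LYP-D3(BJ)/def2-SVP in the gas phase. The blind forecast of 16.0 kcal/mol for the barrier in electronic energy above the complex of the two partners at B3LYP-D3(BJ)/def2-SVP in the gas phase came out 2.3 kcal/mol too low. Regarding the position of this saddle point, the blind forecast that the transition state would be early holds: judged by how far the bond changes have come at the transition state, 26% on average (under 40% early, over 60% late), the transition state is early; the per cent of the stretch says where it lies on the way, which is another measure.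

Do C1-O8 and C10-O8 change together or one after the other? The blind forecast that C1-O8 would change before C10-O8 along the path holds: along the path C10-O8 lags behind C1-O8. In figures, C1-O8 reaches half of its change at 39% of the stretch of the path in which the bonds change, and C10-O8 reaches half of its change at 72% of that stretch. We also ask about O8-O9 and O8-H8. Along the path O8-O9 changes before O8-H8. The hydrogen H8 has two bonds to watch. Along the path H8-O2 and O8-H8 change together. The blind forecast that the path would run in one stage holds: along the path the bonds change in one stage.

Our eyes stay on O8 and H8: at 75% of the stretch of the path in which the bonds change the electronic energy at B3LYP-D3(BJ)/def2-SVP in the gas phase is 1.5 kcal/mol below the complex of the two partners, with C1-O8 at 1.45 Å (bond order 0.89), C10-O8 at 1.92 Å (0.50), H8-O2 at 1.51 Å (0.27), O8-H8 at 1.10 Å (0.58), O8-O9 at 2.26 Å (0.07). At 75% of that stretch the path is not yet at its end: the energy there lies 54.2 kcal/mol above the minimum at the product end of the path. The step has a reaction energy of -55.7 kcal/mol in electronic energy between the minima at the two ends of the path at B3LYP-D3(BJ)/def2-SVP in the gas phase.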